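In `[H]/N=C/N(C)C[CH2:6][CH2:5][OH:1]>>[H]/[O+:1]=[C-:5]\[H].[H]/N=C/N(C)C[CH3:6]`, the reacting carbon C5 carries the hydroxyl oxygen O1 and two hydrogens, one of them H5, and its neighbour C6 is a methylene group of an unbranched three-carbon chain. The steps classed with this one are steps that start from one molecule, taken from two public data sets and computed anew; they share one pattern of bonds with it: a carbon-hydrogen bond forms, a carbon-carbon bond breaks, a carbon-hydrogen bond breaks and a carbon-oxygen single bond becomes a double bond. The class takes in which changing bonds share an atom and leaves out all else in a structure; in size the members go up to 10 non-hydrogen atoms.

The reactant `[H]/N=C/N(C)C[CH2:6][CH2:5][OH:1]` is a single open-chain molecule. Its chain runs from the hydroxyl group at C5 through C6 and one further methylene group to a tertiary nitrogen. That nitrogen also bears a methyl group and the carbon of an amidine unit, a carbon with one hydrogen and a double bond to a second nitrogen, which has a hydrogen of its own. C5 is the atom common to three of the four changing bonds. C6-H5 forms and C5-H5 breaks, while C5-C6 breaks in the same step. C5-O1 rises to a double bond. At the saddle point C5, C6 and H5 form a three-membered ring, and O1 lies outside it. Two molecules result. In the amidine `[H]/N=C/N(C)C[CH3:6]`, C6 now bears three hydrogens, as the methyl end of an ethyl group on the tertiary nitrogen. The other product, `[H]/[C-:5]=[O+:1]\[H]`, is a one-carbon fragment: C5 bears one hydrogen and a formal negative charge, and O1, with its own hydrogen, bears a formal positive charge.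

The two barriers told here count from the minimum at the reactant end of the path; in this class one molecule passes through the saddle point; all at B3LYP-D3(BJ)/def2-SVP, geometries and harmonic frequencies too, as an ideal gas at 298.15 K and 1 atm. A Gibbs free energy of activation adds to the electronic barrier the changes in zero-point energy, thermal enthalpy and, times minus the temperature, entropy. In electronic energy the barrier is 86.1 kcal/mol, in free energy 80.5 kcal/mol: this step's correction comes to -5.6 kcal/mol. The entropy term alone comes to -1.0 kcal/mol: a single molecule keeps its translation and nearly all its rotation on the way to the saddle point. 199 steps of the class are counted: their median correction is -4.2 kcal/mol, and four of five run from -6.1 kcal/mol to -3.2 kcal/mol; this step's correction lies inside that range. To estimate a further step of this class, take 4.2 kcal/mol off its electronic barrier and expect to be within 1.9 kcal/mol, as for at least four in five counted steps. Checked on this step itself: 81.9 kcal/mol from the rule, 80.5 kcal/mol from the calculation, a distance of 1.4 kcal/mol, inside the margin.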